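In `O=[C:2]([N:3]=[N+:7]=[N-:6])[c:9]1ccoc1>>[N:6]#[N:7].O=[C:2]=[N:3][c:9]1ccoc1`, you have one bond to make, C9-N3, and two to break, C9-C2 and N3-N7. The step drawn here, read from left to right, is a Curtius rearrangement. What stands on the left? One molecule, `[N-:6]=[N+:7]=[N:3][C:2](=O)[c:9]1ccoc1`, an acyl azide. Its carbonyl carbon C2 carries the oxygen and is bonded to the ring carbon C9 and to N3. From N3 runs the azide chain: N3 is double-bonded to N7, which bears a formal positive charge, and N7 is double-bonded to N6, which bears a formal negative charge. And on the right? Two molecules. The first, `[N:6]#[N:7]`, is dinitrogen, made of N6 and N7 alone, and N7-N6 rises to a triple bond. The second, `O=[C:2]=[N:3][c:9]1ccoc1`, is an isocyanate. Watch C9: it passes from C2 to N3, and C2-N3 rises to a double bond. Neither product carries a formal charge. What is the ring? It is a furan, with five atoms, four of them carbon and one oxygen. What sits at C9? It bears no hydrogen, its two ring neighbours are carbons with one hydrogen each, and one of those neighbours is bonded to the ring oxygen. Only the level of the energy changes: the geometries are those of B3LYP-D3(BJ)/def2-SVP; the energies are electronic, in the gas phase; reaction energies are differences between the separate, relaxed molecules of the two sides. This step's reaction energy is -41.3 kcal/mol at B3LYP-D3(BJ)/def2-SVP and -49.6 kcal/mol at ωB97M-V/def2-TZVP: a shift of -8.3 kcal/mol. Over 224 counted steps of this class, the shift has a median of -9.1 kcal/mol, eight of ten from -9.6 kcal/mol to -8.6 kcal/mol; this step is among those counted and lies over that span. For a further step in this class, its reaction energy at B3LYP-D3(BJ)/def2-SVP less 9.1 kcal/mol stands for the one at ωB97M-V/def2-TZVP, allowing 0.5 kcal/mol, that span's farthest reach from its median; that margin is on the change of level alone. Applied to this step, the rule turns -41.3 kcal/mol into -50.4 kcal/mol (less 9.1 kcal/mol), against -49.6 kcal/mol at ωB97M-V/def2-TZVP, a gap of 0.8 kcal/mol, outside the margin.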